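Which bonds have to be made and which broken, label by label, in this reaction: `[H]/N=[C:5](\[C:8](C)=O)[NH2:4]>>C[CH:8]=O.N=[C:5]=[NH:4]`? Its class: steps of two public data sets, computed anew, in which bonds between the same elements form, break and change their order in the same pattern.

Read it off the drawing with me, atom by atom. One bond has to form, C8-H4, and two have to break, N4-H4 and C5-C8. What is the reactant? The molecule `[H]/N=[C:5](/[NH2:4])[C:8](C)=O` is an amidine: C5 carries N4 as an amino group, a second nitrogen as an imine group with its own hydrogen, and C8 as its third neighbour. What sits on C8? A methyl group and a doubly bonded oxygen: C8 is the carbonyl carbon of an acetyl group. And on N4? Two hydrogens, and H4 is one of them. You will find no ring in the drawn reactant, and no atom in it carries a formal charge.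

Where does H4 have to end up? On C8, the carbon that is losing its bond to C5. C5-N4 rises to a double bond in the same step. Count the atoms involved: C5, C8, N4 and H4. At the saddle point, these reacting atoms form a ring of four atoms. Which atoms stand outside these changes? The imine nitrogen, the methyl group and the oxygen, each on the same neighbour at both ends of the reaction.

What comes out? Two molecules. One is acetaldehyde, `C[CH:8]=O`, in which C8 now bears the former H4 along with its methyl group and its oxygen. The other is carbodiimide, `N=[C:5]=[NH:4]`, in which C5 now bears two double bonds, one to each nitrogen, and N4 bears one hydrogen.

Both barriers are electronic energies in the gas phase, counted from the minimum at the reactant end of the path, on geometries from B3LYP-D3(BJ)/def2-SVP. +0.3 kcal/mol: by so much this step's barrier moves from M06-2X/def2-TZVP, 99.1 kcal/mol, to ωB97M-V/def2-TZVP, 99.4 kcal/mol. The class's own record, 175 steps computed alike: a median move of -0.5 kcal/mol, eight of ten from -2.0 kcal/mol to +0.7 kcal/mol: this step lies inside that span. A small median move, -0.5 kcal/mol: what counts on a next step of this class computed alike is the allowance, 1.5 kcal/mol around the barrier at M06-2X/def2-TZVP with the median added: it held in eight of ten or more of these steps. This step's own sum, 98.6 kcal/mol, misses its barrier at ωB97M-V/def2-TZVP by 0.8 kcal/mol: within the allowance; taken as it is, the barrier at M06-2X/def2-TZVP misses that at ωB97M-V/def2-TZVP by 0.3 kcal/mol; this step is one of the 175 steps counted.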